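`[Pd:2]([CH2:4][CH2:6]c1c(nc2n(cc(C(O)=O)c(c2c1)=O)CC)N1CCNCC1)(<-[P:1](C(C)(C)C)(c1c(cccc1)-c1ccccc1)C(C)(C)C)[Br:3]`

My organic partner is an alkyl chain bound to Pd2 through C4, with C6 next along the chain. C6 carries H6 and a fused heteroaryl ring system. An ethyl group sits on a ring nitrogen. A ketone and a carboxylic acid sit on neighbouring ring carbons. A piperazine ring sits on the ring carbon beside the attachment to C6. Here is the step: `[Pd:2]([CH2:4][CH2:6]c1c(nc2n(cc(C(O)=O)c(c2c1)=O)CC)N1CCNCC1)(<-[P:1](C(C)(C)C)(c1c(cccc1)-c1ccccc1)C(C)(C)C)[Br:3]>>[PdH:2]<-1([Br:3])(<-[P:1](C(C)(C)C)(C(C)(C)C)c2ccccc2-c2ccccc2)<-[CH2:4]=[CH:6]1c1c(nc2c(c1)c(=O)c(cn2CC)C(=O)O)N1CCNCC1`.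

What happens here is the loss of a beta hydrogen from a palladium alkyl to the metal. I read the metal next. In the starting complex Pd2 bears a biphenylyl di-tert-butylphosphine and bromide. By the drawing, Pd2-H6 forms, and C6-H6 breaks; C6 joins Pd2 as part of the bound alkene. At the start H6 and C6 are held by Pd2 in an agostic contact that is not drawn. At the start C4 stands across Pd2 from P1, at the end the former H6 from Br3; rearranged forms were not computed. The origin of the energies and structures is OrbMol v2, a neural network potential. Before any number, I set down the forecast.

The forecaster saw the drawing, the type of step and a note on the start, and no number. It reasoned that the start was already well along the path, with the carbon-hydrogen bond held at the metal, the vacant site occupied and no ligand needing to leave, so the barrier had to be small, mostly the cost of stretching C6-H6 while Pd2-H6 tightened. It judged that the bulky phosphine kept the metal low-coordinate and electron-rich, which helped push the hydrogen across, and that the hydride would sit comfortably opposite bromide while the alkene formed opposite the phosphine, where C4 already lay. It thought the electron-poor fused ring on C6 would lend the growing double bond some conjugation and ease the saddle a little, though the piperazine ring beside it might crowd the aryl group and twist it away. It weighed the product as a hydride alkene complex that gained a strong metal-hydrogen bond and kept the alkene but lost the metal-alkyl bond and a carbon-hydrogen bond, and it placed that product slightly uphill with a very small way back. From that uphill step it concluded that the saddle came late-ish, with Pd2-H6 almost finished and C6-H6 stretched well beyond its agostic length.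

Now I open the calculation. I want the moving hydrogen before anything else. C6-H6 runs from 1.21 Å before the step to 1.63 Å at the saddle point. On C6-H6 at the saddle point the forecaster said 1.45 Å, which is 0.18 Å too short. At the saddle point Pd2-H6 is 1.54 Å, after the step 1.50 Å. The guess for Pd2-H6 at the transition state, 1.60 Å, proved 0.06 Å too long. Then I check the frame around it. Pd2-C6 is 2.30 Å before the step and 2.27 Å at the saddle. Pd2-C4 is 2.01 Å before the step, 2.14 Å at the saddle and 2.33 Å after the step. C4-C6 passes from 1.48 Å before the step to 1.40 Å at the saddle point and to 1.35 Å after the step. Pd2-P1 runs from 2.42 Å through 2.35 Å in the transition structure to 2.29 Å. Pd2-Br3 moves from 2.48 Å through 2.54 Å in the transition state to 2.58 Å. The angle C6-H6-Pd2 moves from 92° in the transition structure to 75° after the step. Energies come last. OrbMol v2 was fitted to ωB97M-V/def2-TZVPD, and a small network trained at that level on like steps corrected its electronic energies. The electronic energies hold no zero-point energy, and a hydrogen moves in this step. Energies are gas-phase electronic energy, counted from the starting form. The calculation finds a barrier of 2.4 kcal/mol. The barrier rests on a single initial conformer. For the barrier the guess stood at 5.5 kcal/mol, 3.1 kcal/mol too high. The second minimum sits 1.1 kcal/mol below the first. For end minus start the forecast came to 2.5 kcal/mol, 3.6 kcal/mol too high. In one direction, forward or back, the barrier lies near the method's error.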